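How high is the barrier of this step, and how far does the number depend on the level of theory?

Begin with the ring of atoms in which the bonds change, and for that look at the reaction as drawn: `CC[S@:9](=O)[O:3][CH2:8][C:7]#[C:5]c1cccc(OC)c1>>CC[S:9](=O)(=[O:3])[C:5](c1cccc(OC)c1)=[C:7]=[CH2:8]`. Walk round S9, O3, C8, C7 and C5: at the saddle point these five atoms form the ring of the reacting atoms. In the reactant S9 is bound to O3, O3 to the methylene carbon C8, and C8 through C7 to C5, which carries the aryl ring with its methoxy group. C5-S9 forms and C8-O3 breaks. C7-C8 rises to a double bond, O3-S9 rises to a double bond, and C5-C7, triple in the reactant, is double in the product.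

As drawn, from left to right, this step is a [2,3] rearrangement of a propargyl sulfinate to an allenyl sulfone.

The saddle point and the minima on both sides were optimised at B3LYP-D3(BJ)/def2-SVP, and every other level here is a single-point energy on those structures. How high is the barrier at the level of the geometry? What reaction energy goes with it? And what does each other level give for this one saddle point?

Now the energies: here the level is B3LYP-D3(BJ)/def2-SVP in the gas phase, energies are told in electronic energy and a barrier is measured from the reactant at its lowest located minimum, save where something else is named. The climb to the saddle point comes out as a barrier of 33.6 kcal/mol above the reactant at its lowest located minimum, in electronic energy at B3LYP-D3(BJ)/def2-SVP in the gas phase. For the whole step the calculation returns a 1.2 kcal/mol reaction energy between the reactant and the product, each at its lowest located minimum, in electronic energy at B3LYP-D3(BJ)/def2-SVP in the gas phase.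

Take the next functional, with the basis set kept. Here the step carries a barrier of 29.3 kcal/mol above the reactant at its lowest located minimum, in electronic energy at PBE0-D3(BJ)/def2-SVP//B3LYP-D3(BJ)/def2-SVP in the gas phase. From end to end it has a -2.4 kcal/mol reaction energy between the reactant and the product, each at its lowest located minimum, in electronic energy at PBE0-D3(BJ)/def2-SVP//B3LYP-D3(BJ)/def2-SVP in the gas phase. With B3LYP-D3(BJ)/def2-SVP as the reference, PBE0-D3(BJ)/def2-SVP//B3LYP-D3(BJ)/def2-SVP gives a barrier, counted from the reactant at its lowest located minimum, that is 4.3 kcal/mol lower, in electronic energy in the gas phase.

The third functional on this basis set comes next. Its climb comes out as a barrier of 34.5 kcal/mol above the reactant at its lowest located minimum, in electronic energy at ωB97X-D/def2-SVP//B3LYP-D3(BJ)/def2-SVP in the gas phase. The two ends of the step stand at a 0.4 kcal/mol reaction energy between the reactant and the product, each at its lowest located minimum, in electronic energy at ωB97X-D/def2-SVP//B3LYP-D3(BJ)/def2-SVP in the gas phase. With B3LYP-D3(BJ)/def2-SVP as the reference, ωB97X-D/def2-SVP//B3LYP-D3(BJ)/def2-SVP moves the barrier, counted from the reactant at its lowest located minimum, by no more than 0.9 kcal/mol, in electronic energy in the gas phase: the two values count as about the same.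

Keep that functional and change the basis set. The step now carries a barrier of 28.9 kcal/mol above the reactant at its lowest located minimum, in electronic energy at ωB97X-D/def2-TZVP//B3LYP-D3(BJ)/def2-SVP in the gas phase. Its ends stand at a -12.5 kcal/mol reaction energy between the reactant and the product, each at its lowest located minimum, in electronic energy at ωB97X-D/def2-TZVP//B3LYP-D3(BJ)/def2-SVP in the gas phase. With B3LYP-D3(BJ)/def2-SVP as the reference, ωB97X-D/def2-TZVP//B3LYP-D3(BJ)/def2-SVP gives a barrier, counted from the reactant at its lowest located minimum, that is 4.7 kcal/mol lower, in electronic energy in the gas phase.

On that basis set stands one further functional. The climb here comes out as a barrier of 28.3 kcal/mol above the reactant at its lowest located minimum, in electronic energy at ωB97M-V/def2-TZVP//B3LYP-D3(BJ)/def2-SVP in the gas phase. For the whole step the calculation returns a -11.2 kcal/mol reaction energy between the reactant and the product, each at its lowest located minimum, in electronic energy at ωB97M-V/def2-TZVP//B3LYP-D3(BJ)/def2-SVP in the gas phase. With B3LYP-D3(BJ)/def2-SVP as the reference, ωB97M-V/def2-TZVP//B3LYP-D3(BJ)/def2-SVP gives a barrier, counted from the reactant at its lowest located minimum, that is 5.3 kcal/mol lower, in electronic energy in the gas phase.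

The last level brings a different functional and a different basis set at once. The step has a barrier of 36.0 kcal/mol above the reactant at its lowest located minimum, in electronic energy at M06-2X/6-311+G(d,p)//B3LYP-D3(BJ)/def2-SVP in the gas phase. From end to end it has a 2.4 kcal/mol reaction energy between the reactant and the product, each at its lowest located minimum, in electronic energy at M06-2X/6-311+G(d,p)//B3LYP-D3(BJ)/def2-SVP in the gas phase. With B3LYP-D3(BJ)/def2-SVP as the reference, M06-2X/6-311+G(d,p)//B3LYP-D3(BJ)/def2-SVP gives a barrier, counted from the reactant at its lowest located minimum, that is 2.4 kcal/mol higher, in electronic energy in the gas phase.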